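`C/[N+:5]([CH2-:7])=[CH:8]/C#N.FC(F)(F)[CH:9]=[CH2:2]`

Two new bonds have to be made: C8-C9 forms and C7-C2 forms. They join the ylide `C/[N+:5]([CH2-:7])=[CH:8]/C#N` to the alkene `FC(F)(F)[CH:9]=[CH2:2]`. C8 carries the cyano group, C7 is the methylene end with the formal negative charge, and N5 between them carries the methyl group and the formal positive charge. In the alkene, C9 carries the trifluoromethyl group and C2 is the unsubstituted end. Within the alkene, C9-C2 drops to a single bond, and within the ylide, so does N5-C8. The result is `CN1CC[C@H](C(F)(F)F)[C@H]1C#N`, a ring of five atoms in which the cyano and trifluoromethyl groups stand on neighbouring carbons. The transition state has the endo shape. How high is this one saddle point, and how does the answer depend on the kind of energy in which it is quoted?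

A convention comes before any value: energies are given in electronic energy at ωB97M-V/def2-TZVP//B3LYP-D3(BJ)/def2-SVP in the gas phase, unless something else is named, and a barrier is counted from the separated molecules. On this footing the calculation finds a -1.3 kcal/mol barrier in electronic energy above the separated molecules at ωB97M-V/def2-TZVP//B3LYP-D3(BJ)/def2-SVP in the gas phase. The saddle point itself stays what it is while the bookkeeping is changed step by step.

Zero-point energy is the vibrational energy that a molecule keeps even in its lowest quantum state, obtained from the frequencies of all its vibrations. With this term included, the same saddle point shows a 0.4 kcal/mol barrier in electronic energy with zero-point energy above the separated molecules at ωB97M-V/def2-TZVP//B3LYP-D3(BJ)/def2-SVP in the gas phase. The thermal terms come next, and the computed value becomes a -0.3 kcal/mol barrier in enthalpy above the separated molecules at ωB97M-V/def2-TZVP//B3LYP-D3(BJ)/def2-SVP in the gas phase.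

What does the step to free energy do? As for the size of the correction, going from electronic energy to free energy (harmonic, 1 atm) at B3LYP-D3(BJ)/def2-SVP in the gas phase raises the barrier, counted from the separated molecules, by 15.0 kcal/mol. The outcome is a 13.7 kcal/mol barrier in free energy (harmonic, 1 atm) above the separated molecules at ωB97M-V/def2-TZVP//B3LYP-D3(BJ)/def2-SVP in the gas phase.

The soft vibrations can be handled in another way. That treatment yields a 14.1 kcal/mol barrier in free energy (low modes after Grimme, 1 atm) above the separated molecules at ωB97M-V/def2-TZVP//B3LYP-D3(BJ)/def2-SVP in the gas phase.

There remains the standard state, which for two molecules joining into one enters the value as well. With the Grimme treatment kept, the optimised structures give a 12.2 kcal/mol barrier in free energy (low modes after Grimme, 1 M) above the separated molecules at ωB97M-V/def2-TZVP//B3LYP-D3(BJ)/def2-SVP in the gas phase. With the harmonic treatment, the endo saddle point stands at an 11.8 kcal/mol barrier in free energy (harmonic, 1 M) above the separated molecules at ωB97M-V/def2-TZVP//B3LYP-D3(BJ)/def2-SVP in the gas phase.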